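`C[Si](C)(C)[N:4]=[N+:3]=[N-:7].C/[CH:6]=[CH:2]/C=O>>C[Si](C)(C)[N:4]1[N:3]=[N:7][C@H:2](C=O)[C@H:6]1C`

`C[Si](C)(C)[N:4]=[N+:3]=[N-:7].C/[CH:6]=[CH:2]/C>>C[Si](C)(C)[N:4]1[N:3]=[N:7][C@H:2](C)[C@H:6]1C`

Taken from left to right as drawn, the one reaction is a 1,3-dipolar cycloaddition of an azide to an alkene and so is the other.

Same in both: the left-hand side holds the azide, with its trimethylsilyl group on N4 and the nitrogen chain N4, N3, N7, plus an alkene whose double bond joins C6 and C2, with a methyl group on C6. The formyl member and the methyl member each pair that azide with their own alkene. The right-hand side of each is one molecule, built on a five-membered ring of N4, N3, N7, C2 and C6. New on the right are the two bonds that form, N4-C6 and N7-C2. C6-C2 drops to a single bond, and N4-N3 drops to a single bond. The formal plus charge on N3 and the formal minus charge on N7 are gone on the right. Note to self: the one group that changes from member to member stands on C2. The formyl member has a formyl group there, the methyl member a methyl group. On the left-hand side that group sits directly on the alkene carbon C2, next to C6. On the right-hand side it sits directly on the ring carbon C2, which carries the new bond to N7.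

The same structures, optimised at B3LYP-D3(BJ)/def2-SVP, are used for both kinds of energy, and the harmonic frequencies come from that level; neither the level nor the medium changes: each number is a reaction energy at B3LYP-D3(BJ)/def2-SVP in the gas phase; both reaction energies are defined alike: the difference between the separate, relaxed molecules of the two sides, with the left-hand side subtracted; a difference of 1.0 kcal/mol or less is too close to call; above that, the lower reaction energy is the more negative or less positive one; zero-point correction means adding, for each molecule, the energy that its harmonic vibrations keep at absolute zero.

In electronic energy the reaction energy of the formyl member is -17.3 kcal/mol and that of the methyl member -22.1 kcal/mol, so that the methyl member lies 4.8 kcal/mol lower.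

Taken in the zero-point-corrected energy, the reaction energy is -13.7 kcal/mol in the formyl member's case and -18.0 kcal/mol in the methyl member's; the methyl member's reaction energy is the lower of the two, by 4.3 kcal/mol.

Run the methyl member's reaction forwards and the formyl member's backwards, on paper: the energy of that exchange is the methyl member's reaction energy less the formyl member's.

Between electronic energy and the zero-point-corrected energy the shifts in reaction energy are +3.6 kcal/mol for the formyl member, +4.1 kcal/mol for the methyl member; the difference reads -4.8 kcal/mol in electronic energy and -4.3 kcal/mol in the zero-point-corrected energy and so changes by 0.5 kcal/mol.

From 505 reactions of this class 490 pairs were formed and counted: a reaction energy shifts by 4.1 kcal/mol in the median, a difference by 0.2 kcal/mol (sizes only); eight in ten differences change by 0.4 kcal/mol at most; ranking is possible in electronic energy for 350 pairs: in the zero-point-corrected energy the ranking comes out the same in 336, opposite in none, too close to call in 14; this pair is part of that count.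

For a pair of the class that was not counted, the difference in the zero-point-corrected energy can be put equal to the one in electronic energy, a rule that is off by 0.4 kcal/mol or less eight times out of ten; the ranking is kept in 336 of 350 ranked pairs; one reaction energy alone shifts by 4.1 kcal/mol in the median, at least double the 0.2 kcal/mol of a difference; the accuracy of the harmonic treatment is not what these counts test.

The rule, applied to this pair, misses by 0.5 kcal/mol, outside the 0.4 kcal/mol allowed; the ranking is the same both times: the methyl member lies lower in electronic energy and in the zero-point-corrected energy.

How often such an estimate holds was counted on some computed cases of the class; for further cases it may hold less often.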